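What are the barrier, the lengths of the two forming bonds and the character of the transition state for the step `C[CH:3]=[N+:9]=[N-:1].C[C:2](C1CCC1)=[CH2:7]>>C[C@@H:3]1[N:9]=[N:1][CH2:7][C@:2]1(C)C1CCC1`?

The forecaster could see the structures, the bonds that change, the level, the medium and what was asked; it could see no number of the calculation. The step drawn here, read from left to right, is a 1,3-dipolar cycloaddition of a diazo compound to an alkene. Partner A is `C[CH:3]=[N+:9]=[N-:1]`, which bears N1, C3 and N9, and partner B is `[CH2:7]=[C:2](C)C1CCC1`, which bears C2 and C7. C3 carries a methyl group and a hydrogen and is bonded to N9, and N1 is the terminal nitrogen. C2 carries a methyl group and the cyclobutyl ring, and C7 is a methylene end. Two bonds form, C3-C2 and N1-C7, and the ring of the product `C[C@@H:3]1[N:9]=[N:1][CH2:7][C@:2]1(C)C1CCC1` has five members: C3, N9, N1, C7 and C2. In the same step C3-N9 and C2-C7 each drop to a single bond as drawn.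

The forecaster reasoned that two substituted carbons meeting at C3-C2 would cost energy. It expected the alkyl groups on C2 to give no help to an attack by the carbon end of the dipole. The forecaster concluded that the barrier should stand well above that of the unsubstituted parent reaction. The forecaster judged that the methyl and cyclobutyl groups on C2 would resist the approach of C3, so that distance should stay long. It expected N1 to come in closer at the methylene carbon C7. The forecaster expected the alkene pi bond to be weakened and the dipole to be bent already. It expected neither new bond to be near its final length. The forecaster concluded that the transition state would be central.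

Now the calculation. Unless something else is named, barriers are counted from the complex of the two partners and given in electronic energy, in the gas phase, at ωB97M-V/def2-TZVP//B3LYP-D3(BJ)/def2-SVP. The saddle point of this step has a single imaginary frequency of 444i cm-1, and along the path the bonds change in one stage. The calculation gives a barrier that comes to 21.0 kcal/mol above the complex of the two partners, in electronic energy at ωB97M-V/def2-TZVP//B3LYP-D3(BJ)/def2-SVP in the gas phase. The blind forecast of 22.0 kcal/mol for the barrier in electronic energy above the complex of the two partners at ωB97M-V/def2-TZVP//B3LYP-D3(BJ)/def2-SVP in the gas phase proved 1.0 kcal/mol too high, which counts as a hit. For the whole step, the path ends with a reaction energy that comes to -36.6 kcal/mol between the minima at the two ends of the path, in electronic energy at ωB97M-V/def2-TZVP//B3LYP-D3(BJ)/def2-SVP in the gas phase.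

The next question concerns the frontier orbitals of the two partners. Partner A has the HOMO of partner A at -5.7 eV at B3LYP-D3(BJ)/def2-SVP and the LUMO of partner A at -1.2 eV at B3LYP-D3(BJ)/def2-SVP. Partner B has the HOMO of partner B at -6.7 eV at B3LYP-D3(BJ)/def2-SVP and the LUMO of partner B at 0.5 eV at B3LYP-D3(BJ)/def2-SVP. The gap from the HOMO of partner A to the LUMO of partner B at B3LYP-D3(BJ)/def2-SVP, 6.2 eV, is larger than the gap from the HOMO of partner B to the LUMO of partner A at B3LYP-D3(BJ)/def2-SVP, 5.4 eV.

Attention turns to the two forming bonds at the saddle point. Between the carbon ends, the optimised structure has a C3-C2 distance of 2.28 Å at the transition state. The forecast of 2.50 Å for C3-C2 proved 0.22 Å too long. The nitrogen side shows an N1-C7 distance of 2.24 Å. The forecast of 2.25 Å for N1-C7 proved 0.01 Å too long, which counts as a hit. C3-C2 makes up 57% of the stretching of the two forming bonds in the imaginary mode, and N1-C7 makes up 43% of the stretching of the two forming bonds in the imaginary mode. The finished ring has a C3-C2 distance of 1.55 Å at the product end of the path and an N1-C7 distance of 1.48 Å.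

Bond orders are Wiberg bond orders in the IAO basis and charges are IAO charges, at B3LYP-D3(BJ)/def2-SVP. What happens to the charge? Partner A has given up 0.07 e of charge at the transition state, and partner B has taken up 0.07 e of charge at the transition state. C3 carries -0.24 e on C3 at the reactant end of the path and then -0.13 e on C3 at the transition state. N1 carries -0.17 e on N1 at the reactant end of the path and then -0.10 e on N1 at the transition state.

How far have the bonds come at the saddle point? The dipole and the alkene carry a bond order of 1.27 for C3-N9, a bond order of 1.54 for C2-C7 and a bond order of 2.26 for N9-N1. The bond order of C3-C2 at the transition state, 0.34, and that of N1-C7, 0.33, are about the same. At the transition state, C3-C2 and N1-C7 are about equally far along. On average the two forming bonds stand at 34% of their change in bond order at the transition state. The blind forecast that the transition state would be central does not hold: the transition state is early.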